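At the reactant end of the path I have two molecules in front of me, every bond still as drawn. One is the azide `CS(=O)(=O)[N:5]=[N+:6]=[N-:9]`, the other the alkyne `CCOC[C:2]#[CH:8]`. The whole step, with labels on the reacting atoms, is `CS(=O)(=O)[N:5]=[N+:6]=[N-:9].CCOC[C:2]#[CH:8]>>CCOC[c:2]1[n:9][n:6][n:5](S(C)(=O)=O)[cH:8]1`. As drawn, from left to right, this step is a 1,3-dipolar cycloaddition of an azide to an alkyne.

I read the azide from the sulfur side. The sulfur carries two oxygens and a methyl group, and this methylsulfonyl group sits on N5. N5 is joined to N6, and N6 is joined to the end nitrogen N9. As drawn, N6 carries a formal plus charge and N9 a formal minus charge. The alkyne is simpler. C8 is the end carbon and carries the hydrogen, C2 carries the ethoxymethyl chain, and the two carbons are joined by the triple bond. In the product `CCOC[c:2]1[cH:8][n:5](S(C)(=O)=O)[n:6][n:9]1` I count a five-membered ring of three nitrogens and two carbons. The methylsulfonyl group stays on N5, the chain stays on C2, and the hydrogen stays on C8. Two bonds form, N5-C8 and N9-C2, and no bond is drawn as breaking. So each end of the azide chain finishes on one carbon of the alkyne.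

Two conventions for what comes: unless something else is named, barriers are counted from the complex of the two partners and given in electronic energy, in the gas phase, at B3LYP-D3(BJ)/def2-SVP. Bond orders are Wiberg bond orders in the IAO basis.

I start with the gaps between N5 and C8 and between N9 and C2. At 3% of the stretch of the path in which the bonds change, the electronic energy at B3LYP-D3(BJ)/def2-SVP in the gas phase is 13.9 kcal/mol above the complex of the two partners, with N5-C8 at 2.44 Å (bond order 0.08), N9-C2 at 2.50 Å (0.07).

How high is the pass on this path? The calculation gives a barrier that comes to 19.5 kcal/mol above the complex of the two partners, in electronic energy at B3LYP-D3(BJ)/def2-SVP in the gas phase. Beside that figure stands a barrier that comes to 22.6 kcal/mol above the complex of the two partners, in electronic energy at ωB97M-V/def2-TZVP//B3LYP-D3(BJ)/def2-SVP in the gas phase.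

Where on the way does that pass lie? The transition state lies at 29% of the stretch of the path in which the bonds change. How far have the two forming bonds moved by then? At the transition state the two forming bonds stand, on average, at 22% of their change in bond order; under 40% counts as early and over 60% as late, so it is early; the per cent of the stretch measures something else, the place on the way. Of N5-C8 and N9-C2, which has come further at the transition state? At the transition state, N9-C2 and N5-C8 are about equally far along.

Do these two bonds change together or one after the other? Along the path N9-C2 and N5-C8 change together. N5-C8 has made half of its change by 53% of the stretch of the path in which the bonds change, and N9-C2 has made half of its change by 52% of that stretch. The path runs in one stage.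

Then the eye goes back to N5 with C8 and to N9 with C2. At 99% of the stretch of the path in which the bonds change, the electronic energy at B3LYP-D3(BJ)/def2-SVP in the gas phase is 43.8 kcal/mol below the complex of the two partners, with N5-C8 at 1.41 Å (bond order 1.17), N9-C2 at 1.39 Å (1.25). From the point at 99% of that stretch the energy has 18.6 kcal/mol yet to fall to the minimum at the product end of the path. The path as a whole carries a -62.4 kcal/mol reaction energy between the minima at the two ends of the path, in electronic energy at B3LYP-D3(BJ)/def2-SVP in the gas phase.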